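I begin at the reactant end of the path, with the left side of the drawing in front of me. The whole step is `Cl[C:7][CH2:6]c1ccc(Br)cc1>>Cl/[CH:7]=[CH:6]/c1ccc(Br)cc1`. I read the left side atom by atom. C7 carries the chlorine and one bond to C6, and nothing else. That makes two bonds at C7, so C7 is the carbene carbon. C6 carries the benzene ring and two hydrogens, one of which I call H6. The ring has six atoms, holds bromine opposite the point where C6 is attached, and looks the same on both sides of the arrow. Now the right side. C7 still carries the chlorine, and it now carries the former H6 as well. C6 keeps the ring and the unnamed hydrogen. A double bond joins C6 and C7.

As drawn, from left to right, this step is a 1,2-shift of hydrogen in a singlet carbene.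

From the drawing I can name what has to change. H6-C7 forms. H6-C6 breaks. C6-C7 rises to a double bond. The chlorine stays on its carbon and the ring stays on its carbon. I will watch H6-C7 and H6-C6 by their labels.

I fix my terms next. The level is B3LYP-D3(BJ)/def2-SVP in the gas phase and the energies are given in electronic energy, unless something else is named; a barrier is counted from the minimum at the reactant end of the path. The charges are IAO charges and the bond orders are of Wiberg's kind, in the IAO basis.

Three things are open for me. How high is the climb? What do H6-C7 and H6-C6 look like at the top? Where on the path does the transition state lie?

The transition state comes at 49% of the stretch of the path in which the bonds change.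

I look at H6-C7 and H6-C6 there. 49% into the stretch of the path in which the bonds change, the electronic energy at B3LYP-D3(BJ)/def2-SVP in the gas phase stands at 7.8 kcal/mol above the minimum at the reactant end of the path; H6-C7 is 1.35 Å long (bond order 0.42), H6-C6 is 1.29 Å long (0.48).

How high is the climb, then? The calculation finds a barrier of 7.8 kcal/mol in electronic energy above the minimum at the reactant end of the path at B3LYP-D3(BJ)/def2-SVP in the gas phase. Beside it stands a barrier of 8.3 kcal/mol in electronic energy above the minimum at the reactant end of the path at ωB97M-V/def2-TZVP//B3LYP-D3(BJ)/def2-SVP in the gas phase.

How far have the two bonds changed at the transition state? The two forming and breaking bonds have made 43% of their change in bond order at the transition state, on average: by that measure (under 40% early, over 60% late) it is central; where it lies on the way, in per cent of the stretch, is another measure. I note one more fact of the path. Along the path the bonds change in one stage.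

Past the transition state, where do H6-C7 and H6-C6 stand?

89% into the stretch of the path in which the bonds change, the electronic energy at B3LYP-D3(BJ)/def2-SVP in the gas phase stands at 12.1 kcal/mol below the minimum at the reactant end of the path; H6-C7 is 1.15 Å long (bond order 0.84), H6-C6 is 1.66 Å long (0.09).

At 89% of that stretch the path is not yet at its end: the energy there lies 52.8 kcal/mol above the minimum at the product end of the path. The calculation gives a -64.9 kcal/mol reaction energy in electronic energy between the minima at the two ends of the path at B3LYP-D3(BJ)/def2-SVP in the gas phase.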